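`O=[C:7]([N:2]=[N+:1]=[N-:5])[C:9]1(C2CC2)CCCC1>>[N:5]#[N:1].O=[C:7]=[N:2][C:9]1(C2CC2)CCCC1`

`CCC(=O)[C:9]1([C:7](=O)[N:2]=[N+:1]=[N-:5])CCCC1>>CCC(=O)[C:9]1([N:2]=[C:7]=O)CCCC1.[N:1]#[N:5]`

Taken from left to right as drawn, the one reaction is a Curtius rearrangement and so is the other.

One change separates the two: the group on C9, a cyclopropyl ring in the cyclopropyl member and a propanoyl group in the propanoyl member. Left-hand side, in each member: one molecule, an acyl azide, where C9 carries the carbonyl carbon C7 and C7 carries the azide chain N2, N1, N5. Right-hand side, in each member: two molecules, an isocyanate with N2 bonded to C9 and to C7, and dinitrogen made of N1 and N5. The bond changes are identical in the two members. C9-N2 is the new bond. C9-C7 and N2-N1 are gone. C7-N2 rises to a double bond. N1-N5 is drawn double on the left-hand side and triple on the right-hand side. Now the varied group: it stands directly on C9, one of the atoms whose bonds change, on both sides of each reaction. C9 holds it beside C7 on the left-hand side and beside N2 on the right-hand side. It is attached to C9 by a ring carbon in the cyclopropyl member and by its own carbonyl carbon in the propanoyl member.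

Right-hand side less left-hand side, taken between the separate, relaxed molecules of the two sides: that is either member's reaction energy; reaction energies are ranked with their signs, the more negative being the lower, and not ranked at 1.0 kcal/mol or less apart; the same structures, optimised at B3LYP-D3(BJ)/def2-SVP, are used for both kinds of energy, and the harmonic frequencies come from that level; the reaction energies compared come from the single level B3LYP-D3(BJ)/def2-SVP, for the gas phase; in the free energies the temperature is 298.15 K and each molecule is an ideal gas at 1 atm; two product molecules have more free motion than the one reactant had, and only the free energy counts that gain of entropy.

The cyclopropyl member has a reaction energy of -47.5 kcal/mol in electronic energy, the propanoyl member one of -45.4 kcal/mol; the difference comes to 2.1 kcal/mol, and the lower value belongs to the cyclopropyl member.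

In free energy the reaction energy of the cyclopropyl member is -59.6 kcal/mol and that of the propanoyl member -58.2 kcal/mol: the cyclopropyl member is lower in reaction energy by 1.4 kcal/mol.

On paper, the propanoyl member's reaction forwards and the cyclopropyl member's backwards add up to an exchange, whose energy is the propanoyl member's reaction energy less the cyclopropyl member's.

The cyclopropyl member's reaction energy shifts by -12.1 kcal/mol between electronic energy and free energy; the propanoyl member's shifts by -12.8 kcal/mol; the difference reads +2.1 kcal/mol in electronic energy and +1.4 kcal/mol in free energy and so changes by 0.7 kcal/mol.

From 203 reactions of this class 297 pairs were formed and counted: the median shift of a reaction energy is 12.7 kcal/mol in size, the median change of a difference 0.4 kcal/mol; eight in ten differences change by 0.8 kcal/mol or less; a lower member is named in electronic energy in 148 pairs; in free energy that member stays lower in 126, gives way in none, and the call is too close in 22; this pair is part of that count.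

On a further pair from this class, carry the difference in electronic energy over unchanged; eight times out of ten the difference in free energy lies within 0.8 kcal/mol of that; the lower member stays the lower in 126 of 148 pairs that can be ranked; the 0.4 kcal/mol of a difference compares with 12.7 kcal/mol for a reaction energy on its own: at least double; the counts compare one setting with the other and give no verdict on the harmonic treatment.

The rule, applied to this pair, misses by 0.7 kcal/mol, within the 0.8 kcal/mol allowed; and the cyclopropyl member keeps the lower reaction energy from electronic energy to free energy.

How often such an estimate holds was counted on some computed cases of the class; for further cases it may hold less often.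

For steps of this kind the more reliable ωB97M-V/def2-TZVP puts the electronic reaction energy about 9 kcal/mol lower than B3LYP-D3(BJ)/def2-SVP does.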